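`[H]/N=C(\N)NC(=O)c1c[n:7][n:9](-[c:2]2[cH:1]ccc3[nH]c[n:8][c:5]32)[c:3]1[CH:6]1CC1`

Start at the bond N9-C2 and look at what stands on either side of it in this molecule: `[H]/N=C(\N)NC(=O)c1c[n:7][n:9](-[c:2]2[cH:1]ccc3[nH]c[n:8][c:5]32)[c:3]1[CH:6]1CC1`. Next to the axis, C3 bears a branched alkyl carbon, N7 is bare, C5 belongs to a fused ring and C1 bears a hydrogen. Now put names to those atoms. N9 is a ring atom of a pyrazole, and N7 is its neighbouring ring nitrogen. C2 is a ring atom of the benzene ring of a benzimidazole, and N8 is the imidazole nitrogen bonded to C5. The imidazole's other nitrogen carries a hydrogen and points away from the axis. The branched carbon on C3 belongs to a cyclopropyl ring and carries H6, while H1 is the hydrogen on C1. Further round the pyrazole, the carbon beside C3 holds an acylguanidine chain, joined through its carbonyl carbon, and you can set that chain aside for now. The source is the neural network potential OrbMol v2. Hold the pyrazole still in your mind, let the benzimidazole swing about the axis, and keep your eye on the flanking atoms.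

The drawing leaves several things open, and you can take them in turn. What kind of motion is this? The motion is the passage of two joined aromatic rings through one plane. Which edges meet during the passage? At the transition state C3 faces C1 and N7 faces C5. A second flat form, C3 beside C5, was left out. How far does the axis turn along the way? The twist about N9-C2 reads 4° at the transition state, against about 50° in the first minimum and about 85° in the second minimum. The torsion angle C3-N9-C2-C5 is 174° at the transition state. Does the bond itself give? N9-C2 stays at 1.42 Å throughout. And what about the angle at N9? At the transition state the angle N7-N9-C2 comes to 118°; it is 119° in the first minimum and 120° in the second minimum. How tight do the edges get? Where C3 passes C1, H6···H1 closes to 2.14 Å at the transition state. On the edge where N7 faces C5, the closest contact at the transition state is N7···N8 at 2.76 Å.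

What does the passage cost you? Read electronic energy, gas phase, counted from the starting form. From there the path demands a climb of 11.4 kcal/mol to the saddle point. Only one starting conformer was followed. Seen from the other side of the saddle point, the molecule pays 8.6 kcal/mol for the reverse step. The end lies 2.8 kcal/mol above the start. Before you leave these energies, note where they come from. The potential was trained on ωB97M-V/def2-TZVPD.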